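In `C1C[C@H](C(C)C)CC[C@@H]1n1c(=O)c2c([nH]c1=O)[n:7]cc(N)c2.c1(ccc(cc1)[CH2:4][Br:2])F>>[C@H]1(CC[C@@H](CC1)C(C)C)n1c(c2cc(N)c[n+:7](c2[nH]c1=O)[CH2:4]c1ccc(F)cc1)=O.[Br-:2]`, I begin with the bonds. N7-C4 has to form. C4-Br2 has to break. Those are the only two bonds on my list.

What happens here is a displacement of halide from an alkyl halide by the ring nitrogen of a pyridine-type heteroarene.

Now I read the surroundings. N7 sits in the six-membered ring that carries the amino group. One ring neighbour of N7 is a ring-fusion carbon, and that carbon also bears a nitrogen of the second ring. The other neighbour bears hydrogen. C4 is a methylene carbon, with Br2 on one side and the fluorophenyl ring on the other. In the products, N7 has a formal positive charge and bromide stands alone.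

Three questions are open. What do the two bonds look like at the transition state? Which partner gives electrons? How high is the barrier?

I need reference lengths, and I take C4-Br2 at 1.96 Å in the path's first minimum and N7-C4 at 1.49 Å at the path's product end. Now the saddle point, where the optimised structure has N7-C4 measuring 1.91 Å and C4-Br2 at 2.62 Å in the transition structure. How straight is the line through the three reacting atoms? I find an angle N7-C4-Br2 of 160° at the saddle point.

Now bond orders and charges: GFN2-xTB supplied both the charges and the Wiberg bond orders. How far has each bond changed? I read N7-C4 with a bond order of 0.40 at the transition state and C4-Br2 with a bond order of 0.42.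

Next, the electrons. The substrate has given up charge at the saddle point, and the fluorobenzyl bromide has taken up charge at the saddle point.

One question remains, and it needs a note: the zero is the separate molecules, with gas-phase electronic energy, if nothing else is said.

A neural network potential named OrbMol v2 yielded both geometries and energies.

The calculation gives this step a 30.2 kcal/mol barrier. One initial conformer underlies the barrier. The potential imitates ωB97M-V with def2-TZVPD.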